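What happens when the substrate meets the phthalimide oxyl, and how large is the barrier?

Look at the drawing: `Nc1nc(O)c2c(n1)C[C:4]([CH2:7]c1cccs1)=N2.O=C1c2ccccc2C(=O)[N:5]1[O:6]>>Nc1nc(O)c2c(n1)C[C:4]([CH:7]c1cccs1)=N2.O=C1c2ccccc2C(=O)[N:5]1[OH:6]`. C7 is a methylene carbon that bears a thiophene ring and is joined to C4, and C4 carries a double bond to a ring nitrogen. The substrate also has a five-membered ring fused to a six-membered ring, and the six-membered ring bears an amino group and a hydroxyl group. On the other partner, O6 sits on N5, and N5 is bonded to two carbonyl carbons. Between the two sides of the drawing, C7-H7 breaks and H7-O6 forms. The reaction is a hydrogen atom transfer to the phthalimide N-oxyl radical.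

Two questions are open now. Where does H7 stand between C7 and O6 at the saddle point? And what happens to the neighbouring bonds, C4-C7 and N5-O6?

Take H7 first. The transition state has lengths of 1.32 Å for H7-O6 and 1.27 Å for C7-H7. For comparison, the reactant has C7-H7 at 1.10 Å at the reactant end of the path, and the product has H7-O6 at 0.97 Å at the path's end.

Now the neighbours. The bond C4-C7 shows C4-C7 at 1.49 Å at the path's reactant end, a C4-C7 distance of 1.46 Å in the transition state and a C4-C7 distance of 1.40 Å at the end of the path. The bond N5-O6 shows an N5-O6 length of 1.25 Å at the start of the path, an N5-O6 distance of 1.31 Å at the saddle point and an N5-O6 distance of 1.36 Å at the product end.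

Now the energy: barriers count from the complex of both partners, as gas-phase electronic energy. The source of energies and coordinates is OrbMol v2, which is a neural network potential. The potential stands in for ωB97M-V/def2-TZVPD. A small network taught on similar steps at the potential's target DFT level corrected each electronic energy. How high is the climb to that transition state? The calculation gives a 16.0 kcal/mol barrier. And where does the step finish on the energy scale? It closes with a reaction energy that comes to -12.6 kcal/mol, from one end of the path to the other, the products staying together as one complex. The start is one located arrangement of the partners, in one conformer, which need not be the lowest. The electronic energies include no zero-point energy, and a hydrogen moves in this step.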